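Faced with the drawing `CO[C:1]1=[CH:2][C:9](=O)[C@H:4]1CC#N>>CO/[C:1]([CH:2]=[C:9]=O)=[CH:4]\CC#N`, the forecaster thought the barrier would depend on how well the growing conjugated system could make up for a partly broken ring bond. As drawn, from left to right, this step is an electrocyclic ring opening of a cyclobutenone to a vinylketene.

What can anyone read off the drawing? The reactant has a four-membered ring of C1, C2, C9 and C4. C1 carries the methoxy group, C9 the carbonyl oxygen, and C4 a hydrogen and the cyanomethyl group. In the product the ring is gone: C9-C4 breaks, C1-C4 rises to a double bond, C9-C2 rises to a double bond, and C2-C1 drops to a single bond. The drawing says which bonds change. It is silent on how high the climb is, how long the stretched bond gets and what the transition state looks like, and those are the three things that have to be known.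

The forecaster reasoned that opening the four-membered ring should help along the way. It argued that the methoxy group on C1 should act as a donor and lower the barrier slightly. The cyanomethyl group on C4 was thought to change the energy little, because it would not be conjugated with the ring. The forecaster inferred a barrier from these considerations. The forecaster pictured a cyclic array that would have to distort enough for its orbitals to realign. It concluded that the transition state would be central. It expected C9-C4 to be stretched beyond a normal single bond at that point.

Now to the calculation, one question at a time. Is the structure in question a saddle point at all? The optimised structure carries a single imaginary frequency of 417i cm-1.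

How long is the bond that breaks? The calculation opens with a C9-C4 distance of 1.58 Å at the reactant end of the path and arrives at a C9-C4 distance of 2.16 Å at the transition state. The forecast of 2.10 Å for C9-C4 came out 0.06 Å too short, which counts as a hit.

How high is the climb to that structure? An energy means nothing until its terms are fixed, so they come here. What follows is electronic energy at ωB97M-V/def2-TZVP on geometries from B3LYP-D3(BJ)/def2-SVP in the gas phase wherever nothing else is named, with each barrier counted from the minimum at the reactant end of the path. Ask next what a surrounding medium does to the climb, with two solvents tried. Going from the gas phase to the SMD (solvation model based on density) continuum model of acetonitrile at B3LYP-D3(BJ)/def2-SVP, in electronic energy, raises the barrier, counted from the reactant at its lowest located minimum, by 1.9 kcal/mol. Going from the gas phase to the SMD (solvation model based on density) continuum model of toluene at B3LYP-D3(BJ)/def2-SVP, in electronic energy, raises the barrier, counted from the reactant at its lowest located minimum, by 1.2 kcal/mol. Then comes the question of how much hangs on the method. On the geometries optimised at B3LYP-D3(BJ)/def2-SVP, the saddle point's and those of the minima on both sides, the barrier in electronic energy above the minimum at the reactant end of the path in the gas phase comes to 23.1 kcal/mol at B3LYP-D3(BJ)/def2-SVP, 26.9 kcal/mol at M06-2X/6-31G(d), 25.1 kcal/mol at PBE0-D3(BJ)/def2-TZVP, 27.5 kcal/mol at ωB97X-D/6-311+G(d,p) and 26.3 kcal/mol at ωB97M-V/def2-TZVP. The blind forecast of 27.0 kcal/mol for the barrier in electronic energy above the minimum at the reactant end of the path at ωB97M-V/def2-TZVP//B3LYP-D3(BJ)/def2-SVP in the gas phase came out 0.7 kcal/mol too high, which counts as a hit.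

How does the path end? The calculation gives a reaction energy of 7.6 kcal/mol in electronic energy between the minima at the two ends of the path at ωB97M-V/def2-TZVP//B3LYP-D3(BJ)/def2-SVP in the gas phase.

What remains is the look of the transition state, and that has to be read from the charges and the bonds, one at a time. Bond orders are Wiberg bond orders in the IAO basis and charges are IAO charges, at B3LYP-D3(BJ)/def2-SVP. Does the path pass through any halt on the way? Along the path the bonds change in one stage.

Charges come next, on the two atoms that part. For C4 the calculation has a charge of -0.16 e on C4 at the reactant end of the path and a charge of -0.26 e on C4 at the transition state. For C9 it has a charge of 0.37 e on C9 at the reactant end of the path and a charge of 0.41 e on C9 at the transition state.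

Now the four bonds that change, at the saddle point itself. The structure has a C9-C4 bond order of 0.39 and a C9-C2 bond order of 1.38. Beside them stand a C1-C4 bond order of 1.28 and a C2-C1 bond order of 1.28. The question left is how far the ring bond has gone. C9-C4 has covered 59% of the way to its product bond order. The blind forecast that the transition state would be central holds: the transition state is central.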